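`O=[C:3]=[CH2:9].CS[C:7]#[C:4]C`

Which bonds between C3, C4, C7 and C9 have to be made and broken in `O=[C:3]=[CH2:9].CS[C:7]#[C:4]C>>CS[C:7]1=[C:4](C)[CH2:9][C:3]1=O`, and what sits at those atoms? The step drawn here, read from left to right, is a [2+2] cycloaddition of a ketene with an alkyne to a cyclobutenone. C9-C4 and C3-C7 have to be made, and no atom loses a bonding partner: C9-C3 drops to a single bond and C7-C4 drops to a double bond. On the left stand two molecules. One is the ketene, in which C9 is a methylene end and C3 carries the oxygen. The other is the alkyne, with a methylthio group on C7 and a methyl group on C4. On the right stands one molecule, the cyclobutenone, which has a four-membered ring. Its ring runs C3, C7, C4, C9 and back to C3, with the ketone at C3 and the methylene at C9. A reaction energy is the difference between the separate, relaxed molecules of the two sides; electronic energies in the gas phase are used throughout; the two levels differ in how the energy is computed, not in the structures: the geometries are those of B3LYP-D3(BJ)/def2-SVP. This step's reaction energy is -39.4 kcal/mol at B3LYP/def2-SVP and -45.1 kcal/mol at B3LYP-D3(BJ)/def2-SVP: a shift of -5.7 kcal/mol. Within the class, over 76 counted steps, the shift has its median at -5.5 kcal/mol; -7.5 kcal/mol to -4.1 kcal/mol holds eight of ten; among those counted, this step lies inside that span. On a further step of the class, its reaction energy at B3LYP/def2-SVP less 5.5 kcal/mol stands for the one at B3LYP-D3(BJ)/def2-SVP, with a margin of 2.0 kcal/mol, as far as that span reaches from the median; the margin is on the shift between the two levels alone, not on how accurate either level is. On this step: -39.4 kcal/mol less 5.5 kcal/mol gives -44.9 kcal/mol; the calculation at B3LYP-D3(BJ)/def2-SVP has -45.1 kcal/mol, 0.2 kcal/mol away, inside the margin.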